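`COC(=O)[N:4]=[N+:7]=[N-:9].CC(C)C[CH:2]=[CH2:8]`

I begin with the ring of five atoms where the bonds change: N4, N7 and N9 from the azide, C2 and C8 from the alkene. I write the step down so that I can read it.

`COC(=O)[N:4]=[N+:7]=[N-:9].CC(C)C[CH:2]=[CH2:8]>>COC(=O)[N:4]1[N:7]=[N:9][CH2:8][C@H:2]1CC(C)C`

The step drawn here, read from left to right, is a 1,3-dipolar cycloaddition of an azide to an alkene.

Now I read the left side. The chain runs N4, N7, N9, and N4 carries the methoxycarbonyl group. C2 carries the branched alkyl chain, and C8 is the methylene end. Then the right side. Two new bonds close the ring: N4-C2 and N9-C8. C2-C8 drops to a single bond. N4-N7 drops to a single bond. That settles the atoms.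

Three questions stay open. How high is the saddle point between these two ends? From which starting point do I count it? How far does the number move with the level, and with the medium?

I need a convention before I quote anything: what follows is electronic energy at ωB97M-V/def2-TZVP on geometries from B3LYP-D3(BJ)/def2-SVP in the gas phase, with each barrier counted from the separated molecules, wherever nothing else is named. The saddle point stands at a barrier of 19.5 kcal/mol at ωB97M-V/def2-TZVP//B3LYP-D3(BJ)/def2-SVP in the gas phase, in electronic energy, above the separated molecules.

Now the starting point. The two partners can begin apart, or they can begin as a complex, the minimum at the reactant end of the path. The same saddle point then carries a barrier of 24.3 kcal/mol at ωB97M-V/def2-TZVP//B3LYP-D3(BJ)/def2-SVP in the gas phase, in electronic energy, above the complex of the two partners.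

I want the gap between the two zeros as well. Counted from the complex of the two partners the barrier in electronic energy at B3LYP-D3(BJ)/def2-SVP in the gas phase is 6.4 kcal/mol higher than counted from the separated molecules. One caution: in a basis of this size each partner borrows the other's basis functions once the two are close, which lowers the complex and the transition state by a few kcal/mol against the separated molecules (basis-set superposition).

Next I keep the structures and change the level alone. I line the values up in one go. One set of structures, the saddle point and the minima on both sides as optimised at B3LYP-D3(BJ)/def2-SVP, gives a barrier in electronic energy above the separated molecules in the gas phase of 12.0 kcal/mol at B3LYP-D3(BJ)/def2-SVP, 18.7 kcal/mol at M06-2X/6-311+G(d,p), 16.4 kcal/mol at M06-2X/6-31G(d), 12.2 kcal/mol at PBE0-D3(BJ)/def2-SVP and 19.5 kcal/mol at ωB97M-V/def2-TZVP.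

Each one also has its own shift, and I take these in turn. In electronic energy in the gas phase, the change from B3LYP-D3(BJ)/def2-SVP to M06-2X/6-311+G(d,p)//B3LYP-D3(BJ)/def2-SVP raises the barrier, counted from the separated molecules, by 6.7 kcal/mol. On to the second shift. In electronic energy in the gas phase, the change from B3LYP-D3(BJ)/def2-SVP to M06-2X/6-31G(d)//B3LYP-D3(BJ)/def2-SVP raises the barrier, counted from the separated molecules, by 4.4 kcal/mol. Now the third. In electronic energy in the gas phase, the change from B3LYP-D3(BJ)/def2-SVP to PBE0-D3(BJ)/def2-SVP//B3LYP-D3(BJ)/def2-SVP moves the barrier, counted from the separated molecules, by 0.2 kcal/mol: the two values count as about the same.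

The medium is the last thing I vary. What does a continuum around the molecules do to the count? I start with one solvent. Going from the gas phase to a conductor-like polarizable continuum model of acetonitrile at B3LYP-D3(BJ)/def2-SVP, in electronic energy, moves the barrier, counted from the separated molecules, by 0.4 kcal/mol: the two values count as about the same. I move to a second solvent, with two models for it. Going from the gas phase to a conductor-like polarizable continuum model of toluene at B3LYP-D3(BJ)/def2-SVP, in electronic energy, moves the barrier, counted from the separated molecules, by 0.3 kcal/mol: the two values count as about the same. Then the other model. Going from the gas phase to the SMD (solvation model based on density) continuum model of toluene at B3LYP-D3(BJ)/def2-SVP, in electronic energy, lowers the barrier, counted from the separated molecules, by 1.1 kcal/mol.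

That leaves the far end of the path, the closed ring.

I find a -22.2 kcal/mol reaction energy at B3LYP-D3(BJ)/def2-SVP in the gas phase, in electronic energy, between the minima at the two ends of the path.

The step ends with a -25.3 kcal/mol reaction energy at ωB97M-V/def2-TZVP//B3LYP-D3(BJ)/def2-SVP in the gas phase, in electronic energy, between the minima at the two ends of the path.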